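`CS[C:2](=[S:8])[O:9][C@H:1](CCCOC(C)=O)[CH3:7]`

On the left-hand structure, C1 is a secondary carbon. It carries O9, the methyl carbon C7 and a chain of three methylene groups that ends in an ester group. O9 links C1 to C2, and C2 bears S8 through a double bond as well as a second sulfur with a methyl group on it. H7 is one of the hydrogens on C7. Laid out in full, the step is `CS[C:2](=[S:8])[O:9][C@H:1](CCCOC(C)=O)[CH3:7]>>CS[C:2]([SH:8])=[O:9].CC(=O)OCCC[CH:1]=[CH2:7]`.

As drawn, from left to right, this step is a Chugaev elimination.

H7-S8 forms, and H7-C7 and C1-O9 break. C7-C1 rises to a double bond, O9-C2 rises to a double bond and C2-S8 drops to a single bond. The reacting atoms form a ring of six atoms at the transition state. To follow these bonds, by bond order is meant the Wiberg bond order in the IAO basis.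

From the structures one would expect a single cyclic transition state and one stage with no intermediate. The forecaster reasoned that S8 would take up H7 more readily than the carbonyl oxygen of an ordinary ester would, and that the barrier should therefore stay below that of an ester pyrolysis. The forecaster reasoned that a secondary C1 should bear developing positive character reasonably well. C1-O9 should therefore lengthen first. H7 on the unactivated methyl carbon C7 would start to move only once the ring had tightened. That would give a concerted path with C1-O9 breaking ahead of H7-C7. The forecaster judged that both changes would be partly advanced at the saddle, and that the transition state would be central.

To put energies on this, unless something else is named, barriers are counted from the minimum at the reactant end of the path and given in electronic energy, in the gas phase, at B3LYP-D3(BJ)/def2-SVP. Look at C1-O9 and H7-C7: the point at 27% of the stretch of the path in which the bonds change has an electronic energy at B3LYP-D3(BJ)/def2-SVP in the gas phase of 21.3 kcal/mol above the minimum at the reactant end of the path, with 2.14 Å for H7-S8 (bond order 0.09), 1.11 Å for H7-C7 (0.84), 1.83 Å for C1-O9 (0.61).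

Where does the transition state lie? 61% of the stretch of the path in which the bonds change lies before the transition state. The blind forecast that the transition state would be central holds: early or late is judged here by the bond orders: on average the three forming and breaking bonds have come 47% of their way at the transition state (early under 40%, late over 60%), which makes it central; the place on the way, in per cent of the stretch, is a second measure.

Do the bonds change together or one after the other? The blind forecast that C1-O9 would change before H7-C7 along the path holds: along the path H7-C7 lags behind C1-O9. Along the path H7-S8 lags behind C1-O9, and along the path H7-C7 and H7-S8 change together. The blind forecast that the path would run in one stage holds: the path has a single stage.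

Next look at H7 between C7 and S8: the point at 76% of the stretch of the path in which the bonds change has an electronic energy at B3LYP-D3(BJ)/def2-SVP in the gas phase of 24.5 kcal/mol above the minimum at the reactant end of the path, with 1.53 Å for H7-S8 (bond order 0.66), 1.54 Å for H7-C7 (0.27), 2.26 Å for C1-O9 (0.09).

The point at 76% of that stretch is not the path's end: its energy stands 20.2 kcal/mol above the minimum at the product end of the path. The calculation gives a reaction energy of 4.3 kcal/mol at B3LYP-D3(BJ)/def2-SVP in the gas phase, in electronic energy, between the minima at the two ends of the path.

How high is the barrier? The calculation finds a 34.1 kcal/mol barrier at ωB97M-V/def2-TZVP//B3LYP-D3(BJ)/def2-SVP in the gas phase, in electronic energy, above the minimum at the reactant end of the path. Along the path itself the climb comes out as a 29.0 kcal/mol barrier at B3LYP-D3(BJ)/def2-SVP in the gas phase, in electronic energy, above the minimum at the reactant end of the path. The blind forecast of 37.0 kcal/mol for the barrier in electronic energy above the minimum at the reactant end of the path at B3LYP-D3(BJ)/def2-SVP in the gas phase was 8.0 kcal/mol too high.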